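What comes apart in this bridged ether when it loses its alkyne, and how high is the barrier of that step?

Look at what sits on the reacting atoms in the drawing: `FC(F)(F)[C:2]1=[C:5](C(F)(F)F)[C@@:9]2(c3ccoc3)O[C@@H:1]1[CH:6]=[CH:8]2>>FC(F)(F)[C:2]#[C:5]C(F)(F)F.c1cc(-[c:9]2o[cH:1][cH:6][cH:8]2)co1`. The step drawn here, read from left to right, is a retro-Diels-Alder loss of an alkyne from a 7-oxanorbornadiene to a furan.

Take the reactant atom by atom. C2 and C5 are the two carbons of one ring double bond, and each bears a trifluoromethyl group. C1 and C9 are the bridgeheads, linked by the bridging oxygen. C1 carries a hydrogen, and C9 carries a furyl group, bonded through a beta carbon of that ring. C6 and C8 make up the other double bond of the skeleton, each with a hydrogen. C2 is bonded to C1 and C5 to C9, while C6 is bonded to C1 and C8 to C9. The carbons C1, C2, C5, C9, C8 and C6 form a six-membered ring, and the oxygen spans it to give two five-membered rings as well.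

One molecule goes in and two come out. Two bonds break: C9-C5 and C1-C2. These are the two links that tie the C2-C5 unit to the rest of the skeleton. C2-C5 rises to a triple bond. C9-C8 rises to a double bond, C6-C1 rises to a double bond, and C8-C6 drops to a single bond. Both carbon-oxygen bonds of the bridge stay in place.

What is new is a free alkyne, with a trifluoromethyl group on each of C2 and C5, and a furan ring closed through the oxygen between C1 and C9. In that ring C1 bears its hydrogen and C9 its furyl group.

On geometries from B3LYP-D3(BJ)/def2-SVP throughout: electronic energies in the gas phase, with barriers from the reactant at its lowest located minimum.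

This step's barrier is 27.9 kcal/mol at B3LYP/def2-SVP and 28.4 kcal/mol at B3LYP-D3(BJ)/def2-SVP: it moves by +0.5 kcal/mol.

Over 153 steps of the class, computed alike, that change has a median of -0.1 kcal/mol; its middle eight tenths run from -0.5 kcal/mol to +0.7 kcal/mol: this step lies inside that span.

The class's median move, -0.1 kcal/mol, is small: what counts on a next step of this class computed alike is the allowance: the barrier at B3LYP/def2-SVP with the median added came within 0.8 kcal/mol of the barrier at B3LYP-D3(BJ)/def2-SVP in eight of ten or more of these steps.

This step's own sum, 27.8 kcal/mol, misses its barrier at B3LYP-D3(BJ)/def2-SVP by 0.6 kcal/mol: within the allowance. On the same geometries the more reliable ωB97M-V/def2-TZVP gives this step a barrier of 35.7 kcal/mol.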